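I start with what is drawn. One molecule is `C[C:8]#[N+:3][CH2-:1]`. Its methylene end, C1, carries the formal negative charge and sits on N3, which carries the formal positive charge. N3 is triply bonded to C8, and C8 bears a methyl group. The other molecule is `CS(=O)(=O)/[CH:4]=[CH:7]/C`. Its double bond joins C4 and C7. C4 bears the methylsulfonyl group. C7 bears a methyl group. Each of these two carbons also carries one hydrogen.

C1 and C8 are the two ends that must reach the double bond, so there are two ways to pair the atoms. I write down one of them: `C[C:8]#[N+:3][CH2-:1].CS(=O)(=O)/[CH:4]=[CH:7]/C>>CS(=O)(=O)[C@@H:4]1[C:8](C)=[N:3][CH2:1][C@H:7]1C`. Here C8-C4 forms and C1-C7 forms. This is the methylsulfonyl-bearing carbon at substituted carbon path. Now the other pairing: `C[C:8]#[N+:3][CH2-:1].CS(=O)(=O)/[CH:4]=[CH:7]/C>>CS(=O)(=O)[C@H:4]1[CH2:1][N:3]=[C:8](C)[C@@H:7]1C`. Here C8-C7 forms and C1-C4 forms. This is the methylsulfonyl-bearing carbon at unsubstituted carbon path. Both products hold a five-membered ring. The bond between C4 and C7 drops to a single bond in both, and the triple bond between N3 and C8 drops to a double bond. The atoms are the same. Only the pairing differs.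

What would the structures alone suggest? From the structures one would expect the approach of C1 to the double bond to be the decisive event. The forecaster reasoned that the methylsulfonyl group would draw electron density from C4. It reasoned that C7 would then be the electrophilic carbon. Attack of C1 on C7 should leave the negative charge next to the sulfonyl group. The oxygen atoms of that group should stabilize it. Attack of C1 on C4 would push the charge onto C7 and its lone methyl group would offer no such help. The forecaster thought that the methyl group on C7 would not override the sulfonyl group. The forecaster expected that the methylsulfonyl-bearing carbon at substituted carbon path would have the lower barrier.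

Unless something else is named, barriers are counted from the separated molecules and given in electronic energy, in the gas phase, at ωB97M-V/def2-TZVP//B3LYP-D3(BJ)/def2-SVP. The blind forecast that the methylsulfonyl-bearing carbon at substituted carbon path would have the lower barrier does not hold: the barrier in electronic energy above the separated molecules at ωB97M-V/def2-TZVP//B3LYP-D3(BJ)/def2-SVP in the gas phase on the methylsulfonyl-bearing carbon at substituted carbon path, -2.2 kcal/mol, and that on the methylsulfonyl-bearing carbon at unsubstituted carbon path, -1.9 kcal/mol, are about the same.

As a single spacing, the barrier in electronic energy above the separated molecules at ωB97M-V/def2-TZVP//B3LYP-D3(BJ)/def2-SVP in the gas phase of the methylsulfonyl-bearing carbon at unsubstituted carbon path and that of the methylsulfonyl-bearing carbon at substituted carbon path lie 0.3 kcal/mol apart, which counts as about the same. The methylsulfonyl-bearing carbon at substituted carbon path and the methylsulfonyl-bearing carbon at unsubstituted carbon path lie too close to name a winner.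

Next I look inside the two transition states. I keep the paths apart and ask one question at a time. By bond order is meant the Wiberg bond order in the IAO basis, by charge the IAO charge, at B3LYP-D3(BJ)/def2-SVP. For the place of the saddle point on each path, the transition state is early in both paths.

Now the new bonds. I take the two bonds of one path. C8-C4 stands at 15% of its change in bond order at the transition state of the methylsulfonyl-bearing carbon at substituted carbon path, and C1-C7 stands at 23% of its change in bond order. The two bonds of the rival path come next. C8-C7 stands at 23% of its change in bond order at the transition state of the methylsulfonyl-bearing carbon at unsubstituted carbon path, and C1-C4 stands at 14% of its change in bond order.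

Then the charges, atom by atom. I begin with the two ends of the molecule that brings C1 and C8. At the carbon bearing the methyl group, the charge on C8 at the transition state of the methylsulfonyl-bearing carbon at unsubstituted carbon path, 0.05 e, is more negative than that at the transition state of the methylsulfonyl-bearing carbon at substituted carbon path, 0.09 e. At the methylene end, the charge on C1 at the transition state of the methylsulfonyl-bearing carbon at unsubstituted carbon path, -0.24 e, is more positive than that at the transition state of the methylsulfonyl-bearing carbon at substituted carbon path, -0.28 e.

The two carbons of the old double bond remain. They carry a charge of -0.43 e on C4 at the transition state of the methylsulfonyl-bearing carbon at substituted carbon path and a charge of -0.12 e on C7. Across the fork, the same two atoms carry a charge of -0.47 e on C4 at the transition state of the methylsulfonyl-bearing carbon at unsubstituted carbon path and a charge of -0.09 e on C7.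

I step past the saddle points to the two rings. The reaction energy in electronic energy between the separate, relaxed molecules of the two sides at ωB97M-V/def2-TZVP//B3LYP-D3(BJ)/def2-SVP in the gas phase on the methylsulfonyl-bearing carbon at substituted carbon path, -79.1 kcal/mol, and that on the methylsulfonyl-bearing carbon at unsubstituted carbon path, -80.1 kcal/mol, are about the same.

One more look at the two paths remains. The barrier in electronic energy above the separated molecules at B3LYP-D3(BJ)/def2-SVP in the gas phase on the methylsulfonyl-bearing carbon at unsubstituted carbon path, -7.0 kcal/mol, is higher than that on the methylsulfonyl-bearing carbon at substituted carbon path, -8.2 kcal/mol.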